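In `C[C:8]1=[C:4](O)[C:1](=[O:7])[NH:6]C1>>C[C:8]1([C:4](O)=[C:1]=[O:7])C[NH:6]1` the bond to be made is N6-C8 and the bond to be broken is N6-C1. In this step, as in every member of its class, a carbon-nitrogen bond forms, a carbon-nitrogen bond breaks, a carbon-carbon single bond becomes a double bond and a carbon-carbon double bond becomes a single bond; the members are steps that start from one molecule, all from two public data sets and recomputed here. In the steps of one class the same bonds change and the same ones share an atom; the members have at most 9 non-hydrogen atoms.

The reactant is a five-membered cyclic amide. Its ring runs from N6 through C1 and C4 to C8 and closes through an unlabelled methylene carbon back to N6. N6 bears one hydrogen and is the amide nitrogen, bonded to C1, which carries O7 as its carbonyl oxygen. C4 bears a hydroxyl group and C8 a methyl group, and these two carbons share the ring double bond. N6-C8 is a new bond across the ring, between the nitrogen and the methyl-bearing carbon, and N6-C1 is the amide bond that breaks. C4-C8 drops to a single bond, and C1-C4 rises to a double bond. The product is an aziridine with a ketene side chain: the new three-membered ring holds N6, C8 and the methylene carbon; C8 now bears the methyl group and C4 beside its two ring neighbours; C4 bears the hydroxyl group and a double bond to C1; and C1 stands between C4 and O7, with a double bond to each. At the saddle point four of the five labelled atoms form a ring, and the other labelled atom lies outside it.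

In this class one molecule passes through the saddle point; its barriers here are measured from the minimum at the reactant end of the path, at B3LYP-D3(BJ)/def2-SVP, gas phase, on that level's own geometries and harmonic frequencies. To the electronic barrier is added the change in zero-point energy, the energy that a molecule's vibrations keep even at absolute zero. This step has an electronic barrier of 93.8 kcal/mol; with zero-point energy it stands at 90.8 kcal/mol: a correction of -3.0 kcal/mol. Four in five of 165 counted steps of the class show a correction from -2.9 kcal/mol to -1.1 kcal/mol, median -1.8 kcal/mol; this step's correction lies under that range. With 1.8 kcal/mol taken off, the electronic barrier met the barrier with zero-point energy within 1.1 kcal/mol in at least four of five counted steps; the same serves for a further step of the class. For this step the median correction gives 92.0 kcal/mol, the computed barrier 90.8 kcal/mol: a gap of 1.2 kcal/mol, outside the margin.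

How often such an estimate holds was counted on some computed cases of the class; for further cases it may hold less often.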